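Look at the two molecules as drawn, `COC(=O)[C:4](C)=[N+:3]=[N-:2]` and `C1COC(C[C:6]#[CH:8])O1`, and ask what sits on each reacting atom. C4, the carbon end of the diazo unit, carries a methyl group and an ester group. Next to it stands N3, and beyond that the terminal N2, which carries no group at all. In the second molecule, C8 is the end of the triple bond and carries a hydrogen. C6, the other carbon of the triple bond, carries a methylene group, and that methylene group leads to a five-membered cyclic acetal.

So where is the fork? The diazo unit offers two ends, C4 and N2, and the triple bond offers two ends, C6 and C8, and these can pair in two ways. The first way is the substituted carbon at carbon path, `COC(=O)[C:4](C)=[N+:3]=[N-:2].C1COC(C[C:6]#[CH:8])O1>>COC(=O)[C@@:4]1(C)[N:3]=[N:2][CH:8]=[C:6]1CC1OCCO1`: C4-C6 forms and N2-C8 forms, and a ring closes. The second way is the substituted carbon at nitrogen path, `COC(=O)[C:4](C)=[N+:3]=[N-:2].C1COC(C[C:6]#[CH:8])O1>>COC(=O)[C@@:4]1(C)[N:3]=[N:2][C:6](CC2OCCO2)=[CH:8]1`: C4-C8 forms and N2-C6 forms. The two products are isomers, `COC(=O)[C@@:4]1(C)[N:3]=[N:2][CH:8]=[C:6]1CC1OCCO1` and `COC(=O)[C@:4]1(C)[CH:8]=[C:6](CC2OCCO2)[N:2]=[N:3]1`, and the chain with its acetal stands on a different ring atom in each. In both of them C4-N3 drops to a single bond and C6-C8 drops to a double bond.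

What would you predict from the structures alone? The forecaster reasoned that C4 would be the nucleophilic end of the diazo unit and N2 the electrophilic end. The forecaster thought, probably mistakenly, that the alkyl group on C6 would leave C8 with the larger coefficient in the empty orbital; such a group usually does that in the filled orbital instead. It reasoned that C4 should pair with C8 and N2 with C6. The forecaster argued that C4, with two groups already on it, would take its new bond to the bare terminus C8 more readily than to C6. The forecaster expected that the substituted carbon at nitrogen path would have the lower barrier. It judged that the weak polarizing power of the alkyl group and the flexibility of the chain would limit the gap.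

Energies come next, and unless something else is named, barriers are counted from the separated molecules and given in electronic energy, in the gas phase, at ωB97M-V/def2-TZVP//B3LYP-D3(BJ)/def2-SVP. On the ordering of the two barriers, the blind forecast that the substituted carbon at nitrogen path would have the lower barrier does not hold: the barrier in electronic energy above the separated molecules at ωB97M-V/def2-TZVP//B3LYP-D3(BJ)/def2-SVP in the gas phase on the substituted carbon at carbon path, 16.4 kcal/mol, is lower than that on the substituted carbon at nitrogen path, 18.5 kcal/mol. The blind forecast of 3.0 kcal/mol for the gap by which the substituted carbon at nitrogen path would lie below the other, both barriers taken in electronic energy above the separated molecules at ωB97M-V/def2-TZVP//B3LYP-D3(BJ)/def2-SVP in the gas phase, came out 5.1 kcal/mol too large.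

Where does that leave the two paths? The substituted carbon at carbon path is favoured over the substituted carbon at nitrogen path, of the paths computed, and the barrier in electronic energy above the separated molecules at ωB97M-V/def2-TZVP//B3LYP-D3(BJ)/def2-SVP in the gas phase of the substituted carbon at nitrogen path lies 2.1 kcal/mol above that of the substituted carbon at carbon path.

Now follow both paths to their transition states, and keep one convention in mind: the charges are IAO charges and the bond orders are of Wiberg's kind, in the IAO basis, at B3LYP-D3(BJ)/def2-SVP. Where on the path do these structures stand? The transition state is early in both paths. Both are s-trans at the carbonyl group on C4, and in both the reacting atoms form a ring of five atoms. What do they share beyond that? The two paths are about the same in the mean share of their change in bond order that the two forming bonds have made and the charge on C4, all at the transition state.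

Then where do they part? Start with the balance between the two forming bonds. At the transition state of the substituted carbon at carbon path, N2-C8 and C4-C6 are about equally far along, and the synchronicity at the transition state of the substituted carbon at nitrogen path, 0.92, is smaller than that at the transition state of the substituted carbon at carbon path, 0.99.

Next, look at the charges, beginning with the nitrogen end of the dipole. The charge on N2 at the transition state of the substituted carbon at nitrogen path, -0.09 e, is more negative than that at the transition state of the substituted carbon at carbon path, -0.06 e. The terminal alkyne carbon shows a charge of -0.24 e on C8 at the transition state of the substituted carbon at carbon path and a charge of -0.23 e on C8 at the transition state of the substituted carbon at nitrogen path. The substituted alkyne carbon shows a charge of -0.05 e on C6 at the transition state of the substituted carbon at carbon path and a charge of -0.04 e on C6 at the transition state of the substituted carbon at nitrogen path.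

What about the products at the far end of each path? The reaction energy in electronic energy between the separate, relaxed molecules of the two sides at ωB97M-V/def2-TZVP//B3LYP-D3(BJ)/def2-SVP in the gas phase on the substituted carbon at carbon path, -50.6 kcal/mol, and that on the substituted carbon at nitrogen path, -50.5 kcal/mol, are about the same.

And the last pair of barriers you should see? The barrier in electronic energy above the separated molecules at B3LYP-D3(BJ)/def2-SVP in the gas phase on the substituted carbon at nitrogen path, 13.7 kcal/mol, is higher than that on the substituted carbon at carbon path, 10.9 kcal/mol.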